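Let's read this one together, and keep your eyes on the drawing: `Fc1ccc([C:9]2=[C:3](Cl)[C@H:2]3CC[C@@H:1]2[C:5]3=[O:4])cc1>>[O+:4]#[C-:5].Fc1ccc([C:9]2=[CH:1]CC[CH:2]=[C:3]2Cl)cc1`. What sits on the reacting atoms? C5 is a ketone carbon, double-bonded to O4 and joined to two ring carbons, C1 and C2, so it spans them as a one-atom bridge. O4 has C5 as its one neighbour. Which atoms carry hydrogen here? C1 and C2, one each. Next to C2 stands C3, which bears the chlorine. Next to C1 stands C9, which bears the fluorophenyl ring. C3 and C9 are joined by a double bond. Take away the carbonyl bridge and a six-membered ring remains, with two methylene groups in it.

Now turn to the right-hand side, where you see two species: carbon monoxide, holding C5 and O4, and the ring, with the chlorine still on C3 and the fluorophenyl ring still on C9. What has to go? C2-C5 breaks and C1-C5 breaks. What has to change in the ring? C2-C3 rises to a double bond, C9-C1 rises to a double bond, and C3-C9 drops to a single bond; outside the ring, C5-O4 rises to a triple bond. As drawn, from left to right, this step is a cheletropic loss of carbon monoxide from a cyclic ketone to a diene.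

We need a convention for the numbers. Unless the sentence names something else, read every energy as electronic energy at B3LYP-D3(BJ)/def2-SVP in the gas phase and every barrier as measured from the minimum at the reactant end of the path. The charges are IAO charges and the bond orders are of Wiberg's kind, in the IAO basis.

Watch C2-C5 and C1-C5 now. At 2% of the stretch of the path in which the bonds change, the electronic energy at B3LYP-D3(BJ)/def2-SVP in the gas phase is 10.1 kcal/mol above the minimum at the reactant end of the path, with C2-C5 at 1.65 Å (bond order 0.84), C1-C5 at 1.58 Å (0.89).

Stay with C5 and its two ring neighbours. How high does the path go? In the calculation, the climb comes out as a barrier that comes to 35.9 kcal/mol above the minimum at the reactant end of the path, in electronic energy at B3LYP-D3(BJ)/def2-SVP in the gas phase. Beside it stands a barrier that comes to 38.2 kcal/mol above the minimum at the reactant end of the path, in electronic energy at ωB97M-V/def2-TZVP//B3LYP-D3(BJ)/def2-SVP in the gas phase.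

Where does the transition state lie? The two breaking bonds have made 57% of their change in bond order at the transition state, on average: by that measure (under 40% early, over 60% late) it is central; where it lies on the way, in per cent of the stretch, is another measure. And on the stretch itself? 50% of the stretch of the path in which the bonds change lies before the transition state. The path runs in one stage.

Look again at C2-C5 and C1-C5. At 77% of the stretch of the path in which the bonds change, the electronic energy at B3LYP-D3(BJ)/def2-SVP in the gas phase is 28.5 kcal/mol above the minimum at the reactant end of the path, with C2-C5 at 2.44 Å (bond order 0.12), C1-C5 at 2.36 Å (0.15). The path goes on beyond the point at 77% of that stretch: the energy there is still 18.3 kcal/mol above the minimum at the product end of the path. The calculation gives a reaction energy that comes to 10.2 kcal/mol between the minima at the two ends of the path, in electronic energy at B3LYP-D3(BJ)/def2-SVP in the gas phase.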